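How does the step `CC(C)[C:8]#[C:5][C:6]1([O:3][S:2]C)CCC1>>CC(C)[C:8]([S@:2](C)=[O:3])=[C:5]=[C:6]1CCC1` run, and how high is its barrier?

Let us take it patiently and start with what the drawing shows. The reactant holds a cyclobutane ring. C6 belongs to that ring, and it carries two further groups: O3, which is bonded to S2, and the alkyne carbon C5. S2 bears a methyl group besides O3. At the other end of the triple bond stands C8, and C8 bears an isopropyl group. Reading across to the right-hand side, C8-S2 forms and C6-O3 breaks, while C5-C6 and S2-O3 rise to double bonds and C5-C8 drops from a triple to a double bond. S2 has to reach from O3 over to C8, and the atoms S2, O3, C6, C5 and C8 make up a ring of five atoms at the transition state. The step drawn here, read from left to right, is a [2,3]-sigmatropic rearrangement of a propargylic sulfenate to an allenyl sulfoxide.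

Before any number, here is what one could reason from the structures alone. The forecaster reasoned that the structures offered no hint of an intermediate, and it expected a single transition state in one stage. The forecaster reasoned that the two ring arms at tertiary C6 would ease the stretching of the carbon-oxygen bond. It expected the isopropyl group on C8 to cost sulfur only a small penalty, and it guessed its barrier with that in mind. The forecaster argued that C6-O3 was the weak link, and it expected that bond to stretch noticeably before S2 had made much progress toward C8. It expected both bonds to be partially engaged at the transition state, and it guessed that this state would be central.

Now we can walk along the path. Unless the sentence names something else, read every energy as electronic energy at B3LYP-D3(BJ)/def2-SVP in the gas phase and every barrier as measured from the minimum at the reactant end of the path. By bond order is meant the Wiberg bond order in the IAO basis, by charge the IAO charge.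

Keep your eye on C8-S2 and C6-O3. For these two bonds, at 24% of the stretch of the path in which the bonds change, the electronic energy at B3LYP-D3(BJ)/def2-SVP in the gas phase is 14.4 kcal/mol above the minimum at the reactant end of the path, with C8-S2 at 2.60 Å (bond order 0.12), C6-O3 at 1.53 Å (0.82).

Where does the transition state lie? The transition state comes at 50% of the stretch of the path in which the bonds change. The blind forecast that the transition state would be central holds: at the transition state the two forming and breaking bonds stand, on average, at 53% of their change in bond order; under 40% counts as early and over 60% as late, so it is central; the per cent of the stretch measures something else, the place on the way.

How high is the barrier? The calculation gives a 24.3 kcal/mol barrier above the minimum at the reactant end of the path, in electronic energy at ωB97M-V/def2-TZVP//B3LYP-D3(BJ)/def2-SVP in the gas phase. The path itself carries a 22.0 kcal/mol barrier above the minimum at the reactant end of the path, in electronic energy at B3LYP-D3(BJ)/def2-SVP in the gas phase. The blind forecast of 17.0 kcal/mol for the barrier in electronic energy above the minimum at the reactant end of the path at B3LYP-D3(BJ)/def2-SVP in the gas phase came out 5.0 kcal/mol too low.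

And do the two bonds change at once or one after the other? C6-O3 has made half of its change by 45% of the stretch of the path in which the bonds change, and C8-S2 has made half of its change by 52% of that stretch. On the sequence, the blind forecast that C6-O3 would change before C8-S2 along the path has the numbers leaning its way: they put C6-O3 ahead, though not by enough on every measure for a firm call. Taking the profile as a whole, the forecast that the path would run in one stage holds: the path has a single stage.

Back with C8-S2 and C6-O3, at 99% of the stretch of the path in which the bonds change, the electronic energy at B3LYP-D3(BJ)/def2-SVP in the gas phase is 13.2 kcal/mol above the minimum at the reactant end of the path, with C8-S2 at 1.92 Å (bond order 0.73), C6-O3 at 2.64 Å (0.05). From the point at 99% of that stretch the energy has 3.4 kcal/mol yet to fall to the minimum at the product end of the path. The step has a reaction energy that comes to 9.8 kcal/mol between the minima at the two ends of the path, in electronic energy at B3LYP-D3(BJ)/def2-SVP in the gas phase. A basis as small as def2-SVP describes oxidised sulfur poorly. With the geometries unchanged, a better level, ωB97M-V/def2-TZVP, gives this step a reaction energy of +2.7 kcal/mol. By experiment this kind of rearrangement runs downhill, even where a calculation makes it uphill: in solution, propargylic sulfenates as a rule turn wholly into the allenyl sulfoxides.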